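Look at what the forecaster could see, and you have everything it had: the structures, the bonds that change, the level and the medium. It saw no number of the calculation, whether energy, length or charge. So take the same view for a moment. The reactant is `C=[C:3]([O:6]C)[C@:8](C)(N)[C:5]#N`. C3 carries a methylene end and a methoxy group, bound through O6. C3 is also joined to C8, and C8 carries a methyl group, an amino group and a cyano group, bound through C5. The products are `C=C=C(C)N` and `COC#N`.

What has to happen? O6-C5 forms, C8-C5 breaks, C3-O6 breaks, and C8-C3 rises to a double bond. The methoxy oxygen leaves C3 and ends up on the cyano carbon, and that carbon leaves C8. The reacting atoms C3, C8, C5 and O6 form a ring of four atoms at the transition state.

How would you estimate the cost of that from the structures alone? The forecaster reasoned that a four-centre step would be costly, and that the orbital overlap for the migrating oxygen would be poor. It expected some relief from three sources. The amino group on C8 should donate into the carbon losing its bond to C5. The forecaster thought the oxygen would donate toward C5 once it began to detach from C3. The cyano group should act as a good acceptor for the incoming oxygen. The forecaster concluded that this help would bring the barrier under that of a pure unassisted four-centre shift.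

And where on the path should the transition state sit? The forecaster judged that the products would not be strongly stabilised relative to the reactant, so the transition state should sit near the middle of the path. The forecaster expected C8-C5 to be stretched substantially at that point. It also expected the forming O6-C5 bond to be a little further advanced, with the amino group pushing it along.

Now you can turn to the calculation. For everything that comes next, the level is ωB97M-V/def2-TZVP//B3LYP-D3(BJ)/def2-SVP in the gas phase and the energies are given in electronic energy, unless something else is named; a barrier is counted from the minimum at the reactant end of the path. How high is the climb? The calculation gives a barrier of 95.2 kcal/mol in electronic energy above the minimum at the reactant end of the path at ωB97M-V/def2-TZVP//B3LYP-D3(BJ)/def2-SVP in the gas phase. The blind forecast of 48.0 kcal/mol for the barrier in electronic energy above the minimum at the reactant end of the path at ωB97M-V/def2-TZVP//B3LYP-D3(BJ)/def2-SVP in the gas phase lies 47.2 kcal/mol under the calculated value. For the step as a whole there is a reaction energy in electronic energy between the minima at the two ends of the path at ωB97M-V/def2-TZVP//B3LYP-D3(BJ)/def2-SVP in the gas phase that comes to 39.2 kcal/mol.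

What does the path look like? The path has a single stage, and its saddle point has a single imaginary frequency of 466i cm-1. Of the stretching of the three forming and breaking bonds in the imaginary mode, C3-O6 makes up 61%.

Next comes the geometry, one bond at a time. Take the cyano bond on C8. The reactant holds C8-C5 at 1.49 Å at the reactant end of the path. The optimised saddle point has C8-C5 at 1.64 Å at the transition state. The forecast of 2.15 Å for C8-C5 is 0.51 Å longer than the calculated value.

Then the new bond to oxygen. The path ends with O6-C5 at 1.28 Å at the product end of the path. The saddle point itself shows O6-C5 at 1.47 Å at the transition state. The forecast of 1.95 Å for O6-C5 is 0.48 Å longer than the calculated value.

The third bond was given no guess, but you should still look at it. The reactant has C3-O6 at 1.35 Å at the reactant end of the path, and the saddle point has C3-O6 at 1.95 Å at the transition state.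

Lengths are one measure, and bond orders and charges are another. Here charges are IAO charges and bond orders are Wiberg bond orders in the IAO basis, at B3LYP-D3(BJ)/def2-SVP. At the saddle point you find O6-C5 with a bond order of 0.77 at the transition state, C8-C5 with a bond order of 0.72 and C3-O6 with a bond order of 0.39. The remaining bond of the ring stands as C8-C3 with a bond order of 1.14. Set two of these side by side: the bond order of C8-C5 at the transition state, 0.72, is larger than that of C3-O6, 0.39.

What about the charges? The cyano carbon shows a charge of 0.10 e on C5 at the reactant end of the path and a charge of 0.20 e on C5 at the transition state. Its neighbour in the ring shows a charge of 0.12 e on C8 at the reactant end of the path and a charge of 0.08 e on C8 at the transition state.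

And the sequence of events? Along the path O6-C5 changes before C8-C5, and along the path C8-C5 lags behind C3-O6.

How far has each bond come at the saddle point? O6-C5 has covered 64% of the way to its product bond order at the transition state. C3-O6 has covered 64% of the way to its product bond order. C8-C5 has covered 27% of the way to its product bond order. The three forming and breaking bonds have made 51% of their change in bond order on average. The blind forecast that the transition state would be central holds: the transition state is central.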